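The forecaster had the drawn structures, the bonds that change and the question, and it had no number from the calculation. The step as drawn is `C(n1c(CCC)n[c:7](c1C(O)=O)[C:9](C)=[CH2:6])c1ccc(cc1)-c1ccccc1C(=O)O.C[N:1]([CH2:3])C>>c1ccc(c(-c2ccc(cc2)Cn2c(C(O)=O)[c:7](nc2CCC)[C:9]([CH2:6][CH2:3][N:1](C)C)C)c1)C(=O)O`. The change drawn is an attack of a carbon radical at the methylene carbon of a vinyl arene. In the drawn substrate, C9 carries a methyl group and stands on the ring carbon C7, and the neighbouring ring carbon bears a carboxylic acid group. The new bond is C6-C3, and in the drawn product C6-C9 falls to a single bond.

The forecaster reasoned that the dimethylaminomethyl radical would be strongly nucleophilic, since the nitrogen lone pair should feed the singly occupied orbital. The forecaster reasoned that the new radical at C9 would be stabilised by its methyl group and by delocalisation into the imidazole ring. The forecaster argued that a carbon-carbon sigma bond replacing a pi bond should make the step clearly exothermic. The lost stabilisation of the starting radical was thought to offset only part of that gain. The forecaster also thought that charge passing from the donor radical to the electron-poor alkene should keep the intrinsic barrier low.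

Two things should stand against an almost barrierless addition. The neighbouring acid group was thought to twist the alkene unit out of the ring plane, which would leave its conjugation only partial. The forecaster also reasoned that polar contacts between the amine nitrogen and the acid protons might be partly lost at the saddle point, and that this would raise the apparent barrier slightly. It did not expect a large penalty. From these points the forecaster inferred a figure for the barrier. The forecaster pictured an exothermic addition with an early transition state, and it expected the forming C6-C3 bond to be long there.

Now the calculation. Energies are gas-phase electronic energy, counted from the partners' complex. Both energies and geometries were taken from a neural network potential, OrbMol v2.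

This addition shows a barrier that comes to 8.6 kcal/mol; the blind guess of 7.0 kcal/mol for the barrier ended up 1.6 kcal/mol too low. Next comes a -20.6 kcal/mol reaction energy between the two end minima. The start is one located arrangement of the partners, in one conformer, which need not be the lowest.

Then the geometry, picture by picture. The alkene unit has C6-C9 of length 1.33 Å at the start of the path, C6-C9 at 1.36 Å at the saddle point and C6-C9 at 1.49 Å in the path's last minimum. The link to the ring has C9-C7 of length 1.48 Å at the reactant end of the path, C9-C7 at 1.46 Å at the saddle and C9-C7 at 1.41 Å at the path's end. On the radical side, the optimised structures carry N1-C3 at 1.37 Å at the path's start, N1-C3 at 1.38 Å at the saddle point and N1-C3 at 1.45 Å at the product end.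

The new bond stands with C6-C3 measuring 1.55 Å at the product end. The central distance of the step is C6-C3 at 2.33 Å at the saddle point, and the forecast of 2.30 Å for C6-C3 ended up 0.03 Å too short. The potential approximates ωB97M-V/def2-TZVPD.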